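On seeing `C/[C:5](N)=[C:1](\O)[CH:7]=[O:4]` beside `C[C@:5]1(N)[C@H:7]2[O:4][C@:1]21O`, the forecaster thought of a four-atom chain closing onto itself. The chain runs C5, C1, C7, O4. C5 carries a methyl group and an amino group, C1 carries a hydroxyl group, and C7 is the aldehyde carbon with O4 as its oxygen. C5-C7 forms and C1-O4 forms, so two three-membered rings appear in the product, one of carbon atoms alone and one that contains O4. They share the edge between C1 and C7. No proton moves and nothing leaves.

What kind of closure would this be? The forecaster reasoned that such a closure could not run through a symmetric arrangement with good orbital overlap. It reasoned that the chain would have to be heavily distorted to bring its two ends within reach.

Where on the path would the saddle point lie? The forecaster expected the bicyclic product to be very costly in energy, and it expected the conjugation of the starting chain to be given up as well. From this it inferred that the step should cost much energy, and that the transition state should look like the product.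

How long would the two new bonds be there? The forecaster argued that both contacts would be pinched inside emerging three-membered rings, so both should already be short. It expected the carbon-oxygen contact to be the closer to its final value and the carbon-carbon contact to be a little longer.

How high would the barrier be? The forecaster reasoned that lost conjugation, poor orbital overlap and the cost of the two small rings should all add to it.

Now the optimised geometry. At the saddle point the reacting atoms form a ring of four atoms. The carbon-carbon contact comes first, and the calculation finds a C5-C7 distance of 1.82 Å at the transition state, against a C5-C7 distance of 1.54 Å at the product end of the path. The blind forecast of 2.05 Å for C5-C7 at the transition state came out 0.23 Å too long.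

The carbon-oxygen contact is the next to ask about. The optimised structure has a C1-O4 distance of 2.00 Å, and the ring is complete with a C1-O4 distance of 1.44 Å at the product end of the path. For this length, the blind forecast of 1.95 Å for C1-O4 at the transition state came out 0.05 Å too short, which counts as a hit. But the guess that the carbon-oxygen contact would be the closer to its final value and the carbon-carbon contact the longer does not hold: it is the other way round.

How far have the bonds come at that geometry? A convention is needed here: bond orders are Wiberg bond orders in the IAO basis and charges are IAO charges, at B3LYP-D3(BJ)/def2-SVP. By that count, C5-C7 stands at 67% of its change in bond order at the transition state, while C1-O4 stands at 43% of its change in bond order. The two bonds drawn as double in the starting chain appear as C1-C5 with a bond order of 1.04 and C7-O4 with a bond order of 1.16. In the calculation on average the two forming bonds stand at 55% of their change in bond order. On the place of the saddle point along the path, the blind forecast that the transition state would be late does not hold: the transition state is central.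

What does the step cost from end to end? For all that comes now, energies are given in electronic energy at ωB97M-V/def2-TZVP//B3LYP-D3(BJ)/def2-SVP in the gas phase, unless something else is named, and a barrier is counted from the minimum at the reactant end of the path. The two minima are separated by a 63.1 kcal/mol reaction energy in electronic energy between the minima at the two ends of the path at ωB97M-V/def2-TZVP//B3LYP-D3(BJ)/def2-SVP in the gas phase.

How high is the climb? Computed with three functionals on one geometry, the barrier in electronic energy above the minimum at the reactant end of the path in the gas phase, always with the saddle point and the minima on both sides as optimised at B3LYP-D3(BJ)/def2-SVP, comes to 94.5 kcal/mol at B3LYP-D3(BJ)/def2-SVP, 93.9 kcal/mol at M06-2X/def2-TZVP and 92.1 kcal/mol at ωB97M-V/def2-TZVP. Against that value, the blind forecast of 58.0 kcal/mol for the barrier in electronic energy above the minimum at the reactant end of the path at ωB97M-V/def2-TZVP//B3LYP-D3(BJ)/def2-SVP in the gas phase came out 34.1 kcal/mol too low.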